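Frontier orbitals are the opening question, and they need two named molecules: partner A is `[CH:9]#[C:1]Cc1cccc(F)c1`, which bears C1 and C9, and partner B is `C[S:8][OH:6]`, which bears H6, O6 and S8. What has to be known about each is where its filled and empty frontier levels lie. For the alkyne the calculation places the HOMO of partner A at -6.8 eV at B3LYP-D3(BJ)/def2-SVP and the LUMO of partner A at -0.7 eV at B3LYP-D3(BJ)/def2-SVP. For the other molecule it places the HOMO of partner B at -6.1 eV at B3LYP-D3(BJ)/def2-SVP and the LUMO of partner B at -0.1 eV at B3LYP-D3(BJ)/def2-SVP. Which pairing of a filled level with an empty one lies closer? Here, the gap from the HOMO of partner B to the LUMO of partner A at B3LYP-D3(BJ)/def2-SVP, 5.4 eV, is smaller than the gap from the HOMO of partner A to the LUMO of partner B at B3LYP-D3(BJ)/def2-SVP, 6.8 eV.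

That comparison means nothing until the change itself is on the table. The step as drawn runs `Fc1cccc(C[C:1]#[CH:9])c1.C[S:8][OH:6]>>C[S@:8](/[CH:9]=[CH:1]/Cc1cccc(F)c1)=[O:6]`. As drawn, from left to right, this step is a syn addition of a sulfenic acid to an alkyne over five centres, giving the vinyl sulfoxide.

Reading the drawing, two bonds form, C1-H6 and C9-S8, and one breaks, O6-H6. C1-C9 is drawn triple in partner A and double in the product, and O6-S8 is drawn single in partner B and double in the product. C1 carries a methylene group leading to the fluorinated ring, C9 carries its own hydrogen, and S8 carries a methyl group. Three things remain open. How far has each bond come at the saddle point? Does the hydrogen leave O6 and arrive at C1 in concert? Which partner gives up electrons?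

Start with the geometry: the saddle point has 1.45 Å for C1-H6 and 2.35 Å for C9-S8 and 1.16 Å for O6-H6 at the transition state. To judge those lengths, both ends of the path are needed. The reactant end has O6-H6 measuring 0.98 Å at the reactant end of the path. The product end has C1-H6 measuring 1.10 Å at the product end of the path and C9-S8 measuring 1.81 Å.

Lengths alone give no common scale, and bond orders do: Bond orders are Wiberg bond orders in the IAO basis and charges are IAO charges, at B3LYP-D3(BJ)/def2-SVP. On that scale, C1-H6 stands at 37% of its change in bond order at the transition state, O6-H6 stands at 38% of its change in bond order, and C9-S8 stands at 46% of its change in bond order. Across the set, the three forming and breaking bonds have made 40% of their change in bond order on average. And the drawn triple link? The saddle point has a bond order of 2.35 for C1-C9.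

Now the hydrogen. Along the path O6-H6 and C1-H6 change together, and at the transition state, O6-H6 and C1-H6 are about equally far along. What does the motion across the saddle look like? The optimised structure has a single imaginary frequency of 920i cm-1. C1-H6 makes up 55% of the stretching of the three forming and breaking bonds in the imaginary mode, and O6-H6 makes up 44% of the stretching of the three forming and breaking bonds in the imaginary mode. For the remaining bond, C9-S8 makes up 1% of the stretching of the three forming and breaking bonds in the imaginary mode.

Where does this point lie on the path? This is a central transition state, and along the path the bonds change in one stage.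

The electrons can now be settled by the charges: partner B has given up 0.17 e of charge at the transition state, and partner A has taken up 0.17 e of charge at the transition state.

Only the energies remain, and they need their convention. The level here is PBE0-D3(BJ)/def2-TZVP//B3LYP-D3(BJ)/def2-SVP in the gas phase and the kind of energy electronic energy, save where another is named; a barrier is measured from the complex of the two partners. How high is the climb? The calculation finds a barrier in electronic energy above the complex of the two partners at PBE0-D3(BJ)/def2-TZVP//B3LYP-D3(BJ)/def2-SVP in the gas phase that comes to 15.5 kcal/mol. Where does the step end? Its last figure is a reaction energy of -30.3 kcal/mol in electronic energy between the minima at the two ends of the path at PBE0-D3(BJ)/def2-TZVP//B3LYP-D3(BJ)/def2-SVP in the gas phase. With the geometries unchanged, a better level, ωB97M-V/def2-TZVP, gives this step a barrier of 22.7 kcal/mol and a reaction energy of -24.1 kcal/mol.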